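The drawn reaction is `C[C:7](=[CH2:9])[O:6][CH2:1]/[CH:4]=[CH:5]/Oc1ccccc1>>C[C:7]([CH2:9][C@H:5](Oc1ccccc1)[CH:4]=[CH2:1])=[O:6]`. On the left, a methyl group sits on C7, and C7 carries the methylene end C9 through a double bond and O6 through a single bond. O6 leads on to the methylene carbon C1. C1 is joined to C4, and the double bond of C4 reaches C5, the carbon that bears the phenoxy group. On the right, C5 keeps the phenoxy group and has gained a vinyl group made of C4 and C1, and C7 is a ketone carbon with its methyl group. C9-C5 forms and O6-C1 breaks. C7-O6 rises to a double bond, and so does C1-C4. C9-C7 drops to a single bond, and so does C4-C5. The step drawn here, read from left to right, is a Claisen-type [3,3]-sigmatropic rearrangement of an allyl vinyl or allyl aryl ether, sulfide or amine.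

The saddle point and the minima on both sides were optimised at B3LYP-D3(BJ)/def2-SVP in gas phase, and each other level is a single point on those geometries. At the saddle point the reacting atoms form a ring of six atoms, in a boat shape. How far does the barrier of this one saddle point differ from level to level? And how high does it stand at each level?

In what follows, unless the sentence names something else, read every energy as electronic energy at B3LYP-D3(BJ)/def2-SVP in the gas phase and every barrier as measured from the reactant at its lowest located minimum. The first single point exchanges the basis set alone, and there in electronic energy in the gas phase, the change from B3LYP-D3(BJ)/def2-SVP to B3LYP-D3(BJ)/def2-TZVP//B3LYP-D3(BJ)/def2-SVP lowers the barrier, counted from the reactant at its lowest located minimum, by 1.9 kcal/mol. A second single point brings a basis set of its own as well, and here in electronic energy in the gas phase, the change from B3LYP-D3(BJ)/def2-SVP to B3LYP/6-31G(d)//B3LYP-D3(BJ)/def2-SVP raises the barrier, counted from the reactant at its lowest located minimum, by 3.1 kcal/mol. The third single point brings a new functional, and with it in electronic energy in the gas phase, the change from B3LYP-D3(BJ)/def2-SVP to M06-2X/6-31G(d)//B3LYP-D3(BJ)/def2-SVP raises the barrier, counted from the reactant at its lowest located minimum, by 7.8 kcal/mol.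

Now the barriers themselves, in the same sequence. The level of the geometry has a barrier that comes to 27.8 kcal/mol above the reactant at its lowest located minimum, in electronic energy at B3LYP-D3(BJ)/def2-SVP in the gas phase. The first single point gives a barrier that comes to 25.9 kcal/mol above the reactant at its lowest located minimum, in electronic energy at B3LYP-D3(BJ)/def2-TZVP//B3LYP-D3(BJ)/def2-SVP in the gas phase. For the second, the calculation has a barrier that comes to 30.9 kcal/mol above the reactant at its lowest located minimum, in electronic energy at B3LYP/6-31G(d)//B3LYP-D3(BJ)/def2-SVP in the gas phase. The third stands at a barrier that comes to 35.6 kcal/mol above the reactant at its lowest located minimum, in electronic energy at M06-2X/6-31G(d)//B3LYP-D3(BJ)/def2-SVP in the gas phase.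

What separates the two ends of the step? The level of the geometry has a reaction energy of -17.9 kcal/mol between the reactant and the product, each at its lowest located minimum, in electronic energy at B3LYP-D3(BJ)/def2-SVP in the gas phase. The first single point gives a reaction energy of -17.8 kcal/mol between the reactant and the product, each at its lowest located minimum, in electronic energy at B3LYP-D3(BJ)/def2-TZVP//B3LYP-D3(BJ)/def2-SVP in the gas phase. For the second, the calculation has a reaction energy of -15.9 kcal/mol between the reactant and the product, each at its lowest located minimum, in electronic energy at B3LYP/6-31G(d)//B3LYP-D3(BJ)/def2-SVP in the gas phase. The third stands at a reaction energy of -17.5 kcal/mol between the reactant and the product, each at its lowest located minimum, in electronic energy at M06-2X/6-31G(d)//B3LYP-D3(BJ)/def2-SVP in the gas phase.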